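Notes to self, reading the drawing first. Diazomethane, `[CH2:1]=[N+:7]=[N-:2]`, has two hydrogens on its carbon C1; the central nitrogen N7 is drawn with a formal plus charge, and the end nitrogen N2, which bears no substituent, with a formal minus charge. The alkyne, `Fc1cc(F)cc(C[C:5]#[CH:4])c1`, has one hydrogen on the terminal carbon C4 and a methylene on the internal carbon C5; that methylene links C5 to a benzene ring with fluorine on both positions meta to it. The product is `Fc1cc(F)cc(C[C:5]2=[CH:4][CH2:1][N:7]=[N:2]2)c1`.

As drawn, from left to right, this step is a 1,3-dipolar cycloaddition of a diazo compound to an alkyne.

Two bonds form. C1-C4 forms between the diazo carbon and the alkyne carbon that bears the hydrogen. N2-C5 forms between the end nitrogen and the alkyne carbon that bears the methylene. C1-N7 drops to a single bond. C4-C5, a triple bond in the alkyne, is drawn as a double bond in the product. N7 and N2 carry no formal charge in the product. The product has a five-membered ring, with C1 between C4 and N7 and with N2 between N7 and C5.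

Every barrier is taken from the separated molecules; the level is B3LYP-D3(BJ)/def2-SVP throughout, and the kind of energy is electronic; the geometries are those optimised in the gas phase, and a solvent model enters by single-point energies on them. In a conductor-like polarizable continuum model of acetonitrile this step's barrier is 14.4 kcal/mol; in the SMD (solvation model based on density) continuum model of acetonitrile it is 13.3 kcal/mol: the change of model shifts the barrier by -1.1 kcal/mol. Among the steps counted for the class, 520 in all, the barrier shifts by a median of -0.8 kcal/mol, in eight of ten steps by -1.3 kcal/mol to -0.2 kcal/mol; this step is one of the counted; it lies within that span. If a further step of this class is in question, to get the barrier in the SMD model of acetonitrile, take 0.8 kcal/mol off the one in the conductor-like model of acetonitrile; the margin that goes with the estimate is 0.6 kcal/mol, the farthest that the span runs from its median; the margin is as wide as the shift scatters in the class and says nothing of a model's accuracy; at 0.6 kcal/mol the margin is over half of the median's 0.8 kcal/mol: the rule says which way the barrier shifts rather than how far. Worked through for this step, 14.4 kcal/mol less 0.8 kcal/mol equals 13.6 kcal/mol; in the SMD model of acetonitrile the calculation finds 13.3 kcal/mol, and that leaves 0.3 kcal/mol, inside the margin; had nothing been taken off, 1.1 kcal/mol would lie between the two.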